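Start with what sits at the reacting atoms in `C/[CH:9]=[N+:3](/C)[O-:8].CCN(C)[C:6]#[N:7]>>CCN(C)[C:6]1=[N:7][C@@H:9](C)[N:3](C)[O:8]1`. The step drawn here, read from left to right, is a 1,3-dipolar cycloaddition of a nitrone to a nitrile.

The nitrone `C/[CH:9]=[N+:3](/C)[O-:8]` offers a chain of three atoms: C9, N3 and O8. C9 carries a methyl group and one hydrogen, and a double bond joins it to N3. N3 carries a methyl group of its own and a formal positive charge. O8 is bonded to N3 alone and carries a formal negative charge. One end of the chain is therefore a carbon with a methyl group on it, and the other is an oxygen with no substituent.

The nitrile `CCN(C)[C:6]#[N:7]` brings two reacting atoms, C6 and N7, joined by a triple bond. N7 has nothing else on it. C6 is bonded to an amine nitrogen that takes no part in the bond changes, and that nitrogen carries one ethyl group and one methyl group.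

Two bonds form: C9-N7 joins the carbon end of the nitrone to the nitrile nitrogen, and O8-C6 joins the oxygen end to the nitrile carbon. C9-N3 drops to a single bond. N7-C6 is drawn as a triple bond in the nitrile and as a double bond in the product. At the saddle point the reacting atoms form a ring of five atoms.

The product `CCN(C)[C:6]1=[N:7][C@@H:9](C)[N:3](C)[O:8]1` contains a new ring with the amine nitrogen outside it, on C6. N3 and O8 carry no formal charge, and C9 is a stereocentre bearing its methyl group and its hydrogen.

B3LYP-D3(BJ)/def2-SVP, gas phase, for energies, geometries and harmonic frequencies alike; in this class two molecules meet at the saddle point, and both barriers count from the separated molecules. Vibrations keep half a quantum each even at absolute zero: the zero-point energy; its change on the way to the saddle point goes into the barrier. In electronic energy 6.0 kcal/mol, with zero-point energy 7.8 kcal/mol: this reaction's correction comes to +1.8 kcal/mol. In the 49 reactions counted for this class the median correction is +1.5 kcal/mol, four in five from +1.1 kcal/mol to +1.7 kcal/mol. Adding 1.5 kcal/mol to the electronic barrier of each of these reactions gave the one with zero-point energy to within 0.4 kcal/mol in at least four cases in five: the margin to keep. This reaction's own sum, 7.5 kcal/mol, misses the computed 7.8 kcal/mol by 0.3 kcal/mol: inside the margin.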